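`C[C:7](=[O:2])[CH2:4][B:3](c1ccoc1)c1ccoc1`

Boron B3 in `C[C:7](=[O:2])[CH2:4][B:3](c1ccoc1)c1ccoc1` carries two furan rings and the methylene carbon C4. Each furan ring has five ring atoms, one of them oxygen, and is attached to B3 through a ring carbon whose two ring neighbours are both carbons. C4 bears two hydrogens and stands between B3 and the carbonyl carbon C7, while C7 carries a methyl group and the carbonyl oxygen O2. The molecule is a methyl ketone with its boryl group on the alpha carbon C4. The other side of the step is `C[C:7]([O:2][B:3](c1ccoc1)c1ccoc1)=[CH2:4]`. As drawn, from left to right, this step is a 1,3-shift of boron from carbon to oxygen in an alpha-boryl ketone.

The new bond on the product side is B3-O2, and the bond that is gone is B3-C4. C7-O2 drops to a single bond. C4-C7 rises to a double bond. C4 and O2 are the two ends of the three-atom unit centred on C7, and B3 passes from one end to the other. The third substituent at B3, beside the two furan rings, is a carbon in the reactant and an oxygen in the product. In the product, O2 links B3 to C7 and has two bonded partners, where the ketone gives it one. C4 is now a terminal methylene end, and C7 is an alkene carbon bearing O2 and the methyl group, which makes the product a boron enolate. The two molecules are isomers, and neither carries a formal charge.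

By reaction energy is meant the difference between the reactant and the product, each at its lowest located minimum; all energies are electronic energies in the gas phase; the geometries come from B3LYP-D3(BJ)/def2-SVP and stay the same at both levels. From M06-2X/def2-TZVP to ωB97M-V/def2-TZVP this step's reaction energy goes from -15.3 kcal/mol to -12.7 kcal/mol, a shift of +2.6 kcal/mol. Within the class, over 68 counted steps, the same change of level shifts the reaction energy by +2.8 kcal/mol in the median, by +2.5 kcal/mol to +3.6 kcal/mol in eight of ten; this step is among those counted and lies inside that span. Given a further step of the class, the reaction energy at ωB97M-V/def2-TZVP is estimated as the one at M06-2X/def2-TZVP plus 2.8 kcal/mol, give or take 0.8 kcal/mol, as far as that span reaches from the median; it is the shift's spread that the margin measures: how near either level comes to the true value is another matter. This step by the rule: -15.3 kcal/mol plus 2.8 kcal/mol comes to -12.5 kcal/mol, against -12.7 kcal/mol at ωB97M-V/def2-TZVP; 0.2 kcal/mol apart, inside the margin.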